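`CO/[CH:2]=[CH:5]/[CH:6]=[CH:7]/C.FC(F)[CH:9]=[O:1]`

On seeing the structures, the forecaster thought that the methoxy group on C2 and the difluoromethyl group on C9 would govern the event. The reaction as drawn is `CO/[CH:2]=[CH:5]/[CH:6]=[CH:7]/C.FC(F)[CH:9]=[O:1]>>CO[C@H:2]1[CH:5]=[CH:6][C@@H:7](C)[O:1][C@@H:9]1C(F)F`. The step drawn here, read from left to right, is a hetero-Diels-Alder reaction of a diene with a heterodienophile. Partner A is `C/[CH:7]=[CH:6]/[CH:5]=[CH:2]/OC`, which bears C2, C5, C6 and C7, and partner B is `[O:1]=[CH:9]C(F)F`, which bears O1 and C9. C2 and C7 are the two ends of the diene chain, and C7 carries a methyl group. C9 and O1 are the two atoms of the carbonyl group. Two bonds form, C2-C9 and C7-O1. C9-O1 drops to a single bond, as do C2-C5 and C6-C7, and C5-C6 rises to a double bond. In the product, O1, C9, C2, C5, C6 and C7 make up a six-membered ring.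

The forecaster reasoned that the methoxy group would push electron density into the diene and, mistakenly, that this would make C2 its most nucleophilic end, when a donor on C2 in fact gives that role to the far end, C7. It reasoned that the difluoromethyl group would pull density out of the carbonyl and make C9 strongly electrophilic, while O1 would stay a poor partner until the ring had almost closed. The closure should therefore be strongly asynchronous. The forecaster expected C2-C9 to be well advanced at the transition state and C7-O1 to be only loosely begun. With the second bond so little started and C2-C9 still short of its final length, the transition state should lie on the early side of the path. The forecaster also expected the pairing of a donating methoxy diene with an accepting fluorinated aldehyde to bring the barrier below that of an unactivated pair of partners.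

In the calculation, the path runs in one stage, and along the path C2-C9 and C7-O1 change together. The optimised transition state of this exo path has C2-C9 at 2.09 Å at the transition state. The forecast of 2.05 Å for C2-C9 is 0.04 Å shorter than the calculated value and counts as a hit. The second new bond appears as C7-O1 at 1.98 Å. The forecast of 2.60 Å for C7-O1 is 0.62 Å longer than the calculated value. For comparison, the closed ring has C2-C9 at 1.54 Å at the product end of the path and C7-O1 at 1.43 Å.

By bond order is meant the Wiberg bond order in the IAO basis, by charge the IAO charge, at B3LYP-D3(BJ)/def2-SVP. How far have the bonds come at the transition state? The two new bonds show a bond order of 0.43 for C2-C9 at the transition state and a bond order of 0.38 for C7-O1. Along the diene chain stand a bond order of 1.46 for C5-C6, a bond order of 1.33 for C2-C5 and a bond order of 1.38 for C6-C7. The carbonyl group keeps a bond order of 1.41 for C9-O1. C2-C9 has made 44% of its change in bond order, and C7-O1 has made 39% of its change in bond order. The pair of new bonds has a synchronicity of 0.94 at the transition state. The closure is thus less asynchronous than the forecaster expected. On average the two forming bonds stand at 42% of their change in bond order at the transition state. As for the place of this saddle point on the path, the blind forecast that the transition state would be early does not hold: the transition state is central.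

How much charge has moved between the partners at that point? Partner A has given up 0.30 e of charge at the transition state, and partner B has taken up 0.30 e of charge at the transition state.

The energies come next. Energies are given in electronic energy at ωB97M-V/def2-TZVP//B3LYP-D3(BJ)/def2-SVP in the gas phase and a barrier is counted from the separated molecules, unless something else is named. Among the frontier orbitals, the gap from the HOMO of partner A to the LUMO of partner B at B3LYP-D3(BJ)/def2-SVP, 3.7 eV, is smaller than the gap from the HOMO of partner B to the LUMO of partner A at B3LYP-D3(BJ)/def2-SVP, 7.5 eV. What does reaching the transition-state geometry cost each partner? The electronic distortion energy of partner A at B3LYP-D3(BJ)/def2-SVP in the gas phase, 26.8 kcal/mol, is larger than that of partner B, 16.6 kcal/mol. The 26.8 kcal/mol of electronic energy to distort partner A, the 16.6 kcal/mol of electronic energy to distort partner B and the electronic interaction energy of -28.4 kcal/mol between them add up to the barrier of 15.0 kcal/mol in electronic energy above the separated molecules at B3LYP-D3(BJ)/def2-SVP in the gas phase. Over the whole step, from the separated molecules to the ring, the calculation arrives at a -28.3 kcal/mol reaction energy between the separate, relaxed molecules of the two sides, in electronic energy at ωB97M-V/def2-TZVP//B3LYP-D3(BJ)/def2-SVP in the gas phase. The climb on the way there comes out as a 22.2 kcal/mol barrier above the separated molecules, in electronic energy at ωB97M-V/def2-TZVP//B3LYP-D3(BJ)/def2-SVP in the gas phase. The blind forecast of 16.0 kcal/mol for the barrier in electronic energy above the separated molecules at ωB97M-V/def2-TZVP//B3LYP-D3(BJ)/def2-SVP in the gas phase lies 6.2 kcal/mol under the calculated value.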